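In the step `CC[C:4]([N-:1][N+:7]#[C:5]C)=[C:3](C)[CH3:10]>>CC/[C:4](=[N:1]/[N:7]=[CH:5]/C)[C:3](C)=[CH2:10]`, which groups stand at the reacting atoms, which bonds are new on the product side, and which are gone? C10 is a methyl carbon bearing H10 and two further hydrogens, and it stands on C3, which carries a second methyl group. C5, the other reacting carbon, carries a methyl group of its own, and C4, the vinyl carbon joined to N1, carries an ethyl group. The step drawn here, read from left to right, is a [1,6] shift of hydrogen from a methyl group, cis to the dipole on the far carbon of the vinyl group, to the nitrile carbon of an N-vinyl nitrile imine, giving an azine. This shift is one of two rival steps of this nitrile imine, and this calculation does not show it to beat the other, ring closure to a 4H-pyrazole. The reactant is the nitrile imine, with a negative formal charge on N1 and a positive formal charge on N7. The product is the azine, drawn with no formal charges. One bond is new, H10-C5, and C5 becomes a carbon bearing one hydrogen and the methyl group. One bond is gone, H10-C10, and C10 is left as a methylene end. C10-C3 rises to a double bond, C4-N1 rises to a double bond, and C3-C4 drops to a single bond. N7-C5 stands as a triple bond on the reactant side and as a double bond on the product side. For both reaction energies the reactant side's energy is taken off the product side's: a difference between the reactant and the product, each at its lowest located minimum; throughout this class one molecule becomes another; a single level serves throughout, B3LYP-D3(BJ)/def2-SVP in the gas phase, for geometries and harmonic frequencies too. The correction of this step is +0.5 kcal/mol: its reaction energy is -19.0 kcal/mol in electronic energy and -18.5 kcal/mol with zero-point energy. Every vibration keeps some energy even at absolute zero, its zero-point energy, and the correction is the change of that energy; the number of molecules stays the same, so no free motion is traded for vibration: the correction comes from vibrations that have grown stiffer or softer. Class aside, over 17,607 computed steps in which one molecule becomes another, none larger than 26 non-hydrogen atoms, the corrections have 0.0 kcal/mol as their median, and four in five of them lie from -0.9 kcal/mol to +1.9 kcal/mol; so the rule by the count of molecules reads, for a step of no known class: its electronic reaction energy unchanged, with 1.9 kcal/mol as the margin. Taken by itself, this class has 99 counted steps with a median correction of +0.7 kcal/mol, and +0.3 kcal/mol to +1.0 kcal/mol holds four in five; this step's own correction lies inside that range. On a further step of the class the estimate of the reaction energy with zero-point energy is its electronic reaction energy plus 0.7 kcal/mol, with a margin of 0.4 kcal/mol, and at least four in five of the counted corrections lie that near the median; the margins told here describe the correction's spread, not the reaction energy's accuracy; 0.4 kcal/mol on a median correction of 0.7 kcal/mol: more than half: what the class adds for a further step is the direction of the correction more than a number. On this step the rule by the count of molecules adds nothing: -19.0 kcal/mol against -18.5 kcal/mol computed, 0.5 kcal/mol apart, inside the count's margin of 1.9 kcal/mol. With the class's median instead, -19.0 kcal/mol plus 0.7 kcal/mol makes -18.3 kcal/mol, 0.2 kcal/mol away from the computed -18.5 kcal/mol, inside the class's margin of 0.4 kcal/mol; of the two the class's rule lands nearer. On the same geometries the more reliable ωB97M-V/def2-TZVP gives this step an electronic reaction energy of -27.3 kcal/mol.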